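The forecaster in this case could see the structures, the bonds that change, the level and the medium, and it could see no number of the calculation. The reaction as drawn is `CC(=O)/[N:1]=[C:7](\[S-])[NH2+:2]c1ccc(Cl)cc1.[OH2:9]>>CC(=O)[NH:1][C:7](=S)[NH:2]c1ccc(Cl)cc1.[OH2:9]`. As drawn, from left to right, this step is a proton transfer step of an addition of a nitrogen nucleophile to a heterocumulene (the proton moves in the zwitterion over one relay molecule). Partner A is `CC(=O)/[N:1]=[C:7](\[S-])[NH2+:2]c1ccc(Cl)cc1`, which bears N1, N2, H2 and C7, and partner B is `[OH2:9]`, which bears H9 and O9.

In partner A, C7 carries the sulfur, which is drawn with a negative charge, and both nitrogens. N1 bears the acetyl group and no hydrogen. N2 bears the chlorophenyl ring and two hydrogens, one of them H2, and is drawn with a positive charge. In the neutral product, N1 and N2 each carry one hydrogen and C7 has a double bond to sulfur. H2 passes from N2 to O9, and H9 passes from O9 to N1. Two bonds form, H2-O9 and N1-H9, and two break, H2-N2 and O9-H9, while N1-C7 drops to a single bond. What such a drawing leaves open is how high the climb is, how long these bonds are at the transition state, and how far each of them has come.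

The forecaster reasoned that H2 should be very acidic on the positively charged N2. It reasoned that the acetyl group and the anionic sulfur should make N1 a good proton acceptor, but it was mistaken about the acetyl group, which withdraws electron density and makes N1 less basic. The forecaster judged that collapsing the charge separation into a neutral product should be a large gain even in a polar continuum. The forecaster concluded that so favourable a transfer of two protons through a cyclic bridge should pass an early transition state. It expected H2 to move toward O9 while H9 should remain close to its oxygen. On that picture H2-O9 should already be substantially formed at the transition state, and O9-H9 should be only slightly stretched. The forecaster thought the barrier above the complex should stay down because partner A would already be primed and the water preorganised.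

The energies come next. What follows is electronic energy at ωB97M-V/def2-TZVP on geometries from B3LYP-D3(BJ)/ma-def2-SVP (with p functions on hydrogen) in a conductor-like polarizable continuum model of water wherever nothing else is named, with each barrier counted from the complex of the two partners; the geometries were optimised in that medium too. For the height of the climb, with the saddle point and the minima on both sides kept as optimised at B3LYP-D3(BJ)/ma-def2-SVP (with p functions on hydrogen), the barrier in electronic energy above the complex of the two partners in a conductor-like polarizable continuum model of water comes to 9.1 kcal/mol at B3LYP-D3(BJ)/ma-def2-SVP (with p functions on hydrogen), 11.0 kcal/mol at B3LYP-D3(BJ)/def2-TZVP, 10.4 kcal/mol at M06-2X/def2-TZVP, 12.5 kcal/mol at ωB97X-D/def2-TZVP and 12.2 kcal/mol at ωB97M-V/def2-TZVP. The blind forecast of 7.0 kcal/mol for the barrier in electronic energy above the complex of the two partners at ωB97M-V/def2-TZVP//B3LYP-D3(BJ)/ma-def2-SVP (with p functions on hydrogen) in a conductor-like polarizable continuum model of water was 5.2 kcal/mol too low. For the step as a whole the calculation arrives at a reaction energy of -20.1 kcal/mol in electronic energy between the minima at the two ends of the path at ωB97M-V/def2-TZVP//B3LYP-D3(BJ)/ma-def2-SVP (with p functions on hydrogen) in a conductor-like polarizable continuum model of water. Of the two orbital gaps between the partners, the gap from the HOMO of partner A to the LUMO of partner B at B3LYP-D3(BJ)/ma-def2-SVP (with p functions on hydrogen), 7.7 eV, is larger than the gap from the HOMO of partner B to the LUMO of partner A at B3LYP-D3(BJ)/ma-def2-SVP (with p functions on hydrogen), 7.3 eV.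

The geometry can now be followed proton by proton. H2 is bonded to N2 with an H2-N2 distance of 1.06 Å at the reactant end of the path, and the optimised structure of the saddle point has an H2-N2 distance of 1.39 Å at the transition state. On the receiving side the same structure has an H2-O9 distance of 1.15 Å. The forecast of 1.30 Å for H2-O9 was 0.15 Å too long. That contact ends with an H2-O9 distance of 0.97 Å at the product end of the path.

The second proton, H9, is bonded to O9 with an O9-H9 distance of 0.98 Å at the reactant end of the path, and the computed saddle point has an O9-H9 distance of 1.08 Å at the transition state. The forecast of 1.08 Å for O9-H9 was exactly right, which counts as a hit. On the receiving side of H9 the same structure has an N1-H9 distance of 1.51 Å. That contact ends with an N1-H9 distance of 1.03 Å at the product end of the path.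

How far each bond has come is a matter of bond orders. Bond orders are Wiberg bond orders in the IAO basis and charges are IAO charges, at B3LYP-D3(BJ)/ma-def2-SVP (with p functions on hydrogen). Around H2 the calculation has H2-N2 with a bond order of 0.37 at the transition state and H2-O9 with a bond order of 0.50. Around H9 it has O9-H9 with a bond order of 0.58 and N1-H9 with a bond order of 0.29. Around C7 stand N1-C7 with a bond order of 1.44 and N2-C7 with a bond order of 0.93. Along the path the bonds change in one stage. Counted as progress, H2-O9 stands at 52% of its change in bond order at the transition state, and H2-N2 stands at 51% of its change in bond order. On the side of H9, O9-H9 stands at 31% of its change in bond order, and N1-H9 stands at 31% of its change in bond order. On average the four forming and breaking bonds stand at 41% of their change in bond order. The blind forecast that the transition state would be early does not hold: this is a central transition state.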